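`CCO[C:3](/[CH:1]=[N:4]/C)=[N+:7]=[N-:6]>>CCO[c:3]1[cH:1][n:4](C)[n:6][n:7]1`

`C/[N:4]=[CH:1]/[CH:3]=[N+:7]=[N-:6]>>C[n:4]1[cH:1][cH:3][n:7][n:6]1`

Read from left to right, both reactions drawn here are of one class: each is a ring closure of an alpha-diazoimine to a 1,2,3-triazole.

What stays the same in both reactions is the chain that reacts: the imine nitrogen N4, which carries a methyl group, is double-bonded to C1, C1 is joined to C3, and C3 carries the diazo unit, with N7 bound to C3 and N6 at its end. In the ethoxy member and in the hydrogen member alike, the end of the chain closes onto the imine nitrogen: N4-N6 forms, the one new bond as drawn, and no bond breaks. In the same step, C1-C3 rises to a double bond, and N4-C1 and C3-N7 each drop to a single bond. The one group that is changed stands on C3: an ethoxy group, bound through its oxygen, in the ethoxy member, and a hydrogen atom in the hydrogen member. C3 is outside the new bond, and its neighbours C1 and N7 are each bonded to one end of N4-N6. The products are triazoles with the methyl group on N4, and each keeps its own group on C3.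

Two barriers that lie 1.0 kcal/mol or less apart count as too close to call; the barriers are told in electronic energy, in the gas phase; the zero of both barriers is the reactant at its lowest located minimum; the geometries come from B3LYP-D3(BJ)/def2-SVP for both levels. The ethoxy member comes to a barrier of 9.7 kcal/mol at M06-2X/def2-TZVP, the hydrogen member to one of 12.2 kcal/mol; the gap is 2.5 kcal/mol, and the lower barrier is the ethoxy member's. The barriers at ωB97M-V/def2-TZVP are 8.1 kcal/mol for the ethoxy member and 9.7 kcal/mol for the hydrogen member; the gap is 1.6 kcal/mol, and the lower barrier is the ethoxy member's. Set against M06-2X/def2-TZVP, ωB97M-V/def2-TZVP moves the ethoxy member's barrier by -1.6 kcal/mol and the hydrogen member's by -2.5 kcal/mol: the gap (the hydrogen member's barrier less the ethoxy member's) goes from +2.5 kcal/mol to +1.6 kcal/mol and so moves by 0.9 kcal/mol. With 31 pairs of 31 reactions of this class counted, the sizes of the moves have these medians: 2.5 kcal/mol for a barrier, 0.5 kcal/mol for a gap; for eight of ten gaps the move is 0.8 kcal/mol or less; where the gap is called at M06-2X/def2-TZVP, in 18 pairs, the order holds at ωB97M-V/def2-TZVP in 14, turns in none and is too close to call in 4; this pair is one of those counted. For a further pair of this class, take the gap at M06-2X/def2-TZVP as the estimate of the gap at ωB97M-V/def2-TZVP, usually to within 0.8 kcal/mol; a single barrier is another matter: its median move, 2.5 kcal/mol, is at least twice the gap's, 0.5 kcal/mol; the 0.8 kcal/mol comes from the spread of the gaps' moves and holds nothing of the error of either level. This pair's gap moves by 0.9 kcal/mol, beyond the 0.8 kcal/mol that eight of ten keep; and the order stands: the lower barrier is the ethoxy member's at M06-2X/def2-TZVP and at ωB97M-V/def2-TZVP.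

How often such an estimate holds was counted on some computed cases of the class; for further cases it may hold less often.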